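`C=C/[CH:3]=[N+:2](/C)[CH2-:9].N#CC[CH:1]=[CH2:5]>>C=C[C@@H:3]1[N:2](C)[CH2:9][CH2:5][C@@H:1]1CC#N`

`C/[N+:2]([CH2-:9])=[CH:3]/[C:8](C)=O.N#CC[CH:1]=[CH2:5]>>C[N:2]1[CH2:9][CH2:5][C@H:1](CC#N)[C@@H:3]1[C:8](C)=O`

The two reactions shown share their class: either one, taken from left to right as drawn, is a 1,3-dipolar cycloaddition of an azomethine ylide to an alkene.

The single change between the two structures is the group on C3: the vinyl member carries a vinyl group there, the acetyl member an acetyl group, attached through C8. On the left-hand side of each reaction stand two molecules. One is the azomethine ylide, with C3 doubly bonded to N2 and with a methyl group and the methylene end C9 also on N2; N2 carries the positive formal charge and C9 the negative one. The other is an alkene with its double bond between C1 and C5, a cyanomethyl group on C1 and C5 as the terminal carbon. The right-hand side of each reaction is one neutral molecule with a five-membered ring. That ring runs from N2 through C9, C5, C1 and C3 back to N2. In both reactions, C3-C1 forms, C9-C5 forms, and C1-C5 drops to a single bond. The ylide's carbon-nitrogen double bond is gone as well, and with it the two formal charges. The changed group sits directly on C3, an atom whose bonds change: on the left-hand side at the end of that double bond, on the right-hand side on the ring carbon bonded to N2 and C1.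

Only the level changes; the reaction energies stay electronic and in the gas phase; the four numbers rest on the structures optimised at B3LYP-D3(BJ)/def2-SVP; one definition serves both members: right-hand side less left-hand side, taken between the separate, relaxed molecules of the two sides; lower means more negative or less positive, and a lower member is named only where the two differ by more than 1.0 kcal/mol.

At M06-2X/def2-TZVP, -64.5 kcal/mol is computed as the reaction energy of the vinyl member, -53.2 kcal/mol as that of the acetyl member; the two differ by 11.3 kcal/mol, with the vinyl member the lower.

The vinyl member has a reaction energy of -69.6 kcal/mol at ωB97M-V/def2-TZVP, the acetyl member one of -57.2 kcal/mol; the difference comes to 12.4 kcal/mol, and the lower value belongs to the vinyl member.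

The acetyl member's reaction energy less the vinyl member's equals the energy of an exchange on paper, in which the acetyl member's reaction runs forwards and the vinyl member's backwards.

The vinyl member's reaction energy shifts by -5.1 kcal/mol between M06-2X/def2-TZVP and ωB97M-V/def2-TZVP; the acetyl member's shifts by -4.0 kcal/mol; the difference between the two changes by 1.1 kcal/mol, from +11.3 kcal/mol to +12.4 kcal/mol.

In this class, where 381 pairs of 354 reactions are counted, signs aside, the median is 4.5 kcal/mol for a reaction energy's shift and 0.3 kcal/mol for a difference's change, and 0.7 kcal/mol bounds the change in eight pairs out of ten; a lower member can be named at M06-2X/def2-TZVP in 293 pairs: at ωB97M-V/def2-TZVP the same member is lower in 272, the other in none, and the call is too close in 21; that count includes this pair.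

Given a further pair from this class, the difference at M06-2X/def2-TZVP serves as the estimate at ωB97M-V/def2-TZVP, to within 0.7 kcal/mol eight times out of ten; the ranking is kept in 272 of 293 ranked pairs; one reaction energy alone shifts by 4.5 kcal/mol in the median, at least double the 0.3 kcal/mol of a difference; agreement between the two settings is counted; the accuracy of either level is a separate matter.

This pair's own difference changes by 1.1 kcal/mol between the two settings, outside the rule's 0.7 kcal/mol; at M06-2X/def2-TZVP as at ωB97M-V/def2-TZVP, the lower reaction energy belongs to the vinyl member.

How often such an estimate holds was counted on some computed cases of the class; for further cases it may hold less often.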